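The bonds that have to be made in `C[N:5]=[N+:6]=[N-:1].c1cncc(C[C:3]#[CH:8])c1>>C[n:5]1[n:6][n:1][cH:8][c:3]1Cc1cccnc1` are N5-C3 and N1-C8, and no bond has to be broken outright. The step drawn here, read from left to right, is a 1,3-dipolar cycloaddition of an azide to an alkyne. The azide is methyl azide, a chain of three nitrogens: N5 carries the methyl group and is doubly bonded to N6, which bears the formal positive charge, and N6 is doubly bonded to the terminal N1, which bears the formal negative charge. The alkyne is a terminal one: C8 carries a hydrogen, and C3 carries a methylene group that links it to a pyridine ring, at the ring carbon meta to the ring nitrogen. The product is a triazole with no formal charge, a five-membered ring in the sequence N5, N6, N1, C8, C3. In it, the methyl-bearing N5 and the methylene-bearing C3 are neighbours. C3-C8 starts as the triple bond of the alkyne and ends as a ring bond, and N5-N6 and N6-N1 start as the double bonds of the azide and end as ring bonds. One level serves throughout, B3LYP-D3(BJ)/def2-SVP, and the energies are electronic; the structures are the gas-phase ones throughout, and a solvent model is laid on them in single-point calculations; every barrier is taken from the separated molecules. In the gas phase this step's barrier is 12.0 kcal/mol; in a conductor-like polarizable continuum model of acetonitrile it is 14.2 kcal/mol; the shift with the change of medium is +2.2 kcal/mol. Among the steps counted for the class, 486 in all, the same change of medium shifts the barrier by +2.0 kcal/mol in the median, and by +1.0 kcal/mol to +3.1 kcal/mol in eight of ten; this step belongs to those counted and lies within that span. Where a further step of this class comes in, its barrier in the gas phase plus 2.0 kcal/mol stands for the one in the conductor-like model of acetonitrile; the margin on that is 1.1 kcal/mol, the farthest that the span runs from its median; what the margin covers is the shift's spread among the counted steps, not a model's error; more than half of the median shift is margin here (1.1 kcal/mol of 2.0 kcal/mol): the direction carries to a further step, the size much less so. On the present step 12.0 kcal/mol plus 2.0 kcal/mol comes out at 14.0 kcal/mol, while the conductor-like model of acetonitrile gives 14.2 kcal/mol; the gap, 0.2 kcal/mol, lies inside the margin; the barrier in the gas phase, left as it is, lies 2.2 kcal/mol from the value computed in the conductor-like model of acetonitrile.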